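Which bonds change in the step `C[C:8](=[O:3])[O:7][CH2:6][CH2:5]C#N>>C[C:8]([OH:3])=[O:7].N#C[CH:5]=[CH2:6]`, and what margin does a further step of its class call for?

The step drawn here, read from left to right, is an ester pyrolysis (syn elimination of an acid from a carboxylic or carbonic ester).

H5-O3 has to be made, and H5-C5 and C6-O7 have to be broken. C5-C6 rises to a double bond, O7-C8 rises to a double bond, and C8-O3 drops to a single bond. The left side is one molecule, an acetate ester. Its C8 bears a methyl group and O3, and O7 links C8 to the methylene carbon C6. Next to C6 stands C5, which bears the cyano group, H5 and one further hydrogen. The right side is two molecules: acetic acid, with the former H5 on O3 and the methyl group still on C8, and acrylonitrile, with the cyano group on C5. The six atoms H5, O3, C8, O7, C6 and C5 form the ring of the transition state.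

A reaction energy is the difference between the separate, relaxed molecules of the two sides; both levels are run on one set of geometries, from B3LYP-D3(BJ)/def2-SVP; the comparison is of electronic energies in the gas phase.

At B3LYP/def2-SVP this step's reaction energy is 15.5 kcal/mol; at B3LYP-D3(BJ)/def2-SVP it is 19.3 kcal/mol: the reaction energy shifts by +3.8 kcal/mol.

For this class (220 counted steps), the shift has a median of +4.8 kcal/mol, eight of ten from +3.9 kcal/mol to +6.5 kcal/mol; this step, not one of those counted, lies under that span.

For a further step in this class, add 4.8 kcal/mol to its reaction energy at B3LYP/def2-SVP to estimate the one at B3LYP-D3(BJ)/def2-SVP, allowing 1.7 kcal/mol, as far as that span reaches from the median; the margin tells how well the one level can stand in for the other in this class, not how accurate either is.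

This step by the rule: 15.5 kcal/mol plus 4.8 kcal/mol comes to 20.3 kcal/mol, where B3LYP-D3(BJ)/def2-SVP gives 19.3 kcal/mol; the difference, 1.0 kcal/mol, is inside the margin; since the margin is the span's longer side, a step beyond the end nearer the median can still lie inside it.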